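`C1CCC([S@:1]([S:4][CH3:3])=[O:8])C1`

At the transition state of this step the bonds change in a ring of five atoms: C3, S4, S1, O8 and H3. The reaction as drawn is `C1CCC([S@:1]([S:4][CH3:3])=[O:8])C1>>[CH2:3]=[S:4].C1CCC([S:1][OH:8])C1`. The step drawn here, read from left to right, is a syn elimination of a thiosulfinate over five centres, giving a thiocarbonyl compound and a sulfenic acid.

In the reactant `C1CCC([S@:1]([S:4][CH3:3])=[O:8])C1`, S1 carries the cyclopentyl ring, the oxygen O8 and the sulfur S4, and S4 carries the methyl carbon C3, which holds H3 among its hydrogens. Going round the ring, C3 is joined to S4, S4 to S1 and S1 to O8, and H3, on C3, is the atom that links O8 back to C3. The drawing asks for one new bond and two broken ones: H3-O8 forms, and H3-C3 and S4-S1 break. H3 thus passes from carbon to oxygen across the ring. In the drawing C3-S4 also rises to a double bond in the thiocarbonyl compound `[CH2:3]=[S:4]`, and S1-O8 drops to a single bond in the sulfenic acid `[OH:8][S:1]C1CCCC1`. O8 stays on S1, so the oxygen that takes up H3 ends as the hydroxyl group of `[OH:8][S:1]C1CCCC1`, and S1 keeps the cyclopentyl ring. Still open are the place of the transition state on the path, the height of the climb and the order in which the bonds change.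

For the energies that come next, unless something else is named, barriers are counted from the minimum at the reactant end of the path and given in electronic energy, in the gas phase, at B3LYP-D3(BJ)/def2-SVP. By bond order is meant the Wiberg bond order in the IAO basis. Along the path the bonds change in one stage.

The atoms to look at are H3, with its two partners C3 and O8, and the pair S4 and S1. The point at 2% of the stretch of the path in which the bonds change has an electronic energy at B3LYP-D3(BJ)/def2-SVP in the gas phase of 1.9 kcal/mol above the minimum at the reactant end of the path, with 1.94 Å for H3-O8 (bond order 0.06), 1.11 Å for H3-C3 (0.89), 2.33 Å for S4-S1 (0.70).

Where does the transition state lie? The transition state is reached at 58% of the stretch of the path in which the bonds change. How high is the climb to it? The calculation gives an 18.1 kcal/mol barrier at B3LYP-D3(BJ)/def2-SVP in the gas phase, in electronic energy, above the minimum at the reactant end of the path. Beside it stands a 28.7 kcal/mol barrier at ωB97M-V/def2-TZVP//B3LYP-D3(BJ)/def2-SVP in the gas phase, in electronic energy, above the minimum at the reactant end of the path.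

How far have the forming and breaking bonds come at that saddle point? Early or late is judged here by the bond orders: on average the three forming and breaking bonds have come 60% of their way at the transition state (early under 40%, late over 60%), which makes it central; the place on the way, in per cent of the stretch, is a second measure.

Do H3-C3 and H3-O8 change together, or one after the other? Along the path H3-C3 and H3-O8 change together. H3-C3 reaches half of its change at 55% of the stretch of the path in which the bonds change, and H3-O8 reaches half of its change at 56% of that stretch. How do these two bonds stand at the transition state itself? At the transition state, H3-C3 and H3-O8 are about equally far along.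

What of S4-S1, the bond between the two sulfur atoms? S4-S1 reaches half of its change at 56% of the stretch of the path in which the bonds change. How does it stand against H3-O8 at the transition state? At the transition state, H3-O8 and S4-S1 are about equally far along.

The atoms to look at once more are H3, S4 and S1. The point at 100% of the stretch of the path in which the bonds change has an electronic energy at B3LYP-D3(BJ)/def2-SVP in the gas phase of 14.0 kcal/mol above the minimum at the reactant end of the path, with 1.00 Å for H3-O8 (bond order 0.77), 1.91 Å for H3-C3 (0.10), 2.78 Å for S4-S1 (0.21). The calculation gives a reaction energy of 13.6 kcal/mol at B3LYP-D3(BJ)/def2-SVP in the gas phase, in electronic energy, between the minima at the two ends of the path. The def2-SVP basis is too small for the bonds of oxidised sulfur. B3LYP-D3(BJ)/def2-SVP puts this step's reaction energy too low: on the same geometries ωB97M-V/def2-TZVP gives +23.2 kcal/mol.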